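Question: for the step `[H]/[N:3]=[N+:4](/C)[CH2-:6].C#[CH:2]>>C#[C:2][NH:3][N:4](C)[CH3:6]`, how high is the barrier, what are the lengths of the two forming bonds at the saddle point, and where on the path does the transition state lie?

The forecaster could see the drawn structures, the list of bonds that change, and the level and medium of the calculation; it could see no energy, no length and no bond order. What the drawings show is this: partner A is `[H]/[N:3]=[N+:4](\[CH2-:6])C`, which bears N3, N4 and C6, and partner B is `C#[CH:2]`, which bears C2 and H2. In partner A a methylene carbon with a formal negative charge, C6, is bonded to a positively charged N4, which also carries a methyl group and is doubly bonded to N3. Partner B is a terminal alkyne. C6-H2 forms, N3-C2 forms and C2-H2 breaks. The product is the neutral `C#[C:2][NH:3][N:4](C)[CH3:6]`, in which N4 carries two methyl groups. The reacting atoms form a ring of five atoms at the transition state.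

The forecaster reasoned that C6 would act as a base toward H2 while N3 attacks C2. It thought the alkyne hydrogen acidic for a hydrogen on carbon, and it thought C6 a strong base (probably wrongly, as C6 is the electrophilic end of this azomethine imine despite its formal charge). The hydrogen transfer was therefore expected to be favourable. The forecaster argued that both partners are neutral overall and that the transfer cancels the formal charges, so it expected no build-up of charge. From that it guessed a barrier above that of a simple proton transfer but below that of a thermal cyclisation. The hydrogen should, in the forecaster's view, stand midway between its two carbon atoms, with the new bond to C6 still stretched. The forecaster mistakenly assumed that the nucleophilic character of N3 would develop only as the hydrogen moves (N3 is already the nucleophilic end of partner A), so the bond from N3 to C2 was expected to trail slightly. The forecaster concluded that the transition state would be central.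

Now the calculation, geometry first. The optimised saddle point has a single imaginary frequency of 412i cm-1. There the hydrogen is found with C6-H2 at 1.85 Å at the transition state, against C6-H2 at 1.11 Å at the product end of the path. The blind forecast of 1.45 Å for C6-H2 at the transition state came out 0.40 Å too short. The bond that H2 is leaving stands with C2-H2 at 1.18 Å, against C2-H2 at 1.08 Å at the reactant end of the path. The heavy-atom contact comes out with N3-C2 at 1.68 Å at the transition state, and it ends with N3-C2 at 1.35 Å at the product end of the path. On this length, the blind forecast of 2.05 Å for N3-C2 at the transition state came out 0.37 Å too long.

For the energy a convention is needed: barriers are counted from the complex of the two partners; unless something else is named they are given in electronic energy, in the gas phase, at ωB97M-V/def2-TZVP//B3LYP-D3(BJ)/def2-SVP. The climb to the saddle point amounts to a 34.9 kcal/mol barrier in electronic energy above the complex of the two partners at ωB97M-V/def2-TZVP//B3LYP-D3(BJ)/def2-SVP in the gas phase. As to its height, the blind forecast of 24.0 kcal/mol for the barrier in electronic energy above the complex of the two partners at ωB97M-V/def2-TZVP//B3LYP-D3(BJ)/def2-SVP in the gas phase came out 10.9 kcal/mol too low.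

What remains is the place of the saddle point on the path. For this, bond orders are Wiberg bond orders in the IAO basis and charges are IAO charges, at B3LYP-D3(BJ)/def2-SVP. In these terms N3-C2 stands at 56% of its change in bond order at the transition state, while C6-H2 stands at 20% of its change in bond order and C2-H2 stands at 21% of its change in bond order. The guess that N3-C2 would trail the hydrogen transfer does not hold: that bond leads. On average the three forming and breaking bonds stand at 33% of their change in bond order. Concerning the position, the blind forecast that the transition state would be central does not hold: this is an early transition state.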